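`C[Si](C)(C)[C:3]1=[CH:8][CH:2]=[CH:5][C@@H:1]1[SiH3:7]`

What can be trusted here, and what has to be asked? Start with the drawing. The five-membered ring of the reactant holds one saturated carbon, C1, which bears the silyl group with Si7 and a hydrogen. Its ring neighbour C3 carries a trimethylsilyl group. The reaction as drawn is `C[Si](C)(C)[C:3]1=[CH:8][CH:2]=[CH:5][C@@H:1]1[SiH3:7]>>C[Si](C)(C)[C@@:3]1([SiH3:7])[CH:8]=[CH:2][CH:5]=[CH:1]1`. Reading the two sides against each other, Si7-C1 breaks and Si7-C3 forms. C3 ends up bearing both silicon groups. In the ring, C3-C8 and C2-C5 drop to single bonds, while C1-C5 and C8-C2 rise to double bonds. The step drawn here, read from left to right, is a [1,5]-sigmatropic shift of a silyl group around a cyclopentadiene ring.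

How high is the barrier of this step? That question hides others: which kind of energy is meant, and what happens to the figure when the kind or the level of theory changes? A number is worth nothing until its terms are stated. What follows is electronic energy at ωB97M-V/def2-TZVP on geometries from B3LYP-D3(BJ)/def2-SVP in the gas phase wherever nothing else is named, with each barrier counted from the reactant at its lowest located minimum. On those terms the step faces a 10.4 kcal/mol barrier in electronic energy above the reactant at its lowest located minimum at ωB97M-V/def2-TZVP//B3LYP-D3(BJ)/def2-SVP in the gas phase.

What does zero-point energy do to that figure? Counting it leaves a 10.3 kcal/mol barrier in electronic energy with zero-point energy above the reactant at its lowest located minimum at ωB97M-V/def2-TZVP//B3LYP-D3(BJ)/def2-SVP in the gas phase. And enthalpy? The step then shows a 9.8 kcal/mol barrier in enthalpy above the reactant at its lowest located minimum at ωB97M-V/def2-TZVP//B3LYP-D3(BJ)/def2-SVP in the gas phase. Harmonic free energy comes next, and the calculation finds an 11.1 kcal/mol barrier in free energy (harmonic, 1 atm) above the reactant at its lowest located minimum at ωB97M-V/def2-TZVP//B3LYP-D3(BJ)/def2-SVP in the gas phase. Can the treatment of the soft vibrations be taken on trust? The treatment of low modes after Grimme places the entropy of each vibration between that of a harmonic oscillator and that of a free rotor, the closer to the rotor the softer the vibration, while zero-point energy and enthalpy stay harmonic. With it comes a 10.9 kcal/mol barrier in free energy (low modes after Grimme, 1 atm) above the reactant at its lowest located minimum at ωB97M-V/def2-TZVP//B3LYP-D3(BJ)/def2-SVP in the gas phase. What of the standard state? Changing it, with harmonic modes, brings an 11.1 kcal/mol barrier in free energy (harmonic, 1 M) above the reactant at its lowest located minimum at ωB97M-V/def2-TZVP//B3LYP-D3(BJ)/def2-SVP in the gas phase. With low modes after Grimme, the same change brings a 10.9 kcal/mol barrier in free energy (low modes after Grimme, 1 M) above the reactant at its lowest located minimum at ωB97M-V/def2-TZVP//B3LYP-D3(BJ)/def2-SVP in the gas phase.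

Now the other question: what does the method itself contribute, with the structures held still? Keeping the structures of the saddle point and of the minima on both sides as B3LYP-D3(BJ)/def2-SVP gave them, the barrier in electronic energy above the reactant at its lowest located minimum in the gas phase is 12.5 kcal/mol at B3LYP-D3(BJ)/def2-SVP, 13.7 kcal/mol at B3LYP/6-31G(d), 12.4 kcal/mol at B3LYP-D3(BJ)/def2-TZVP, 11.7 kcal/mol at ωB97X-D/def2-TZVP and 10.4 kcal/mol at ωB97M-V/def2-TZVP. How far does each of these stand from the level that supplied the geometries? Set against B3LYP-D3(BJ)/def2-SVP, B3LYP/6-31G(d)//B3LYP-D3(BJ)/def2-SVP raises the barrier, counted from the reactant at its lowest located minimum, by 1.2 kcal/mol, both in electronic energy in the gas phase. Next, set against B3LYP-D3(BJ)/def2-SVP, B3LYP-D3(BJ)/def2-TZVP//B3LYP-D3(BJ)/def2-SVP moves the barrier, counted from the reactant at its lowest located minimum, by 0.2 kcal/mol, which counts as about the same, both in electronic energy in the gas phase. Then, set against B3LYP-D3(BJ)/def2-SVP, ωB97X-D/def2-TZVP//B3LYP-D3(BJ)/def2-SVP moves the barrier, counted from the reactant at its lowest located minimum, by 0.8 kcal/mol, which counts as about the same, both in electronic energy in the gas phase.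

Where does the step lead? The shift has a reaction energy of -3.8 kcal/mol in electronic energy between the minima at the two ends of the path at B3LYP-D3(BJ)/def2-SVP in the gas phase. It also has a reaction energy of -4.5 kcal/mol in electronic energy between the minima at the two ends of the path at ωB97M-V/def2-TZVP//B3LYP-D3(BJ)/def2-SVP in the gas phase.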